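In `[CH:7]#[N+:4][NH-:3].C[Si](C)(C)[C:9](C)=[CH2:1]>>C[Si](C)(C)[C@@:9]1(C)[CH:7]=[N:4][NH:3][CH2:1]1`, the bonds to be made are C7-C9 and N3-C1. As drawn, from left to right, this step is a 1,3-dipolar cycloaddition of a nitrile imine to an alkene. The nitrile imine `[CH:7]#[N+:4][NH-:3]` is an open chain of three heavy atoms: C7 carries one hydrogen and is triple-bonded to N4, which bears a formal positive charge, while the terminal N3 carries one hydrogen and a formal negative charge. The alkene `C[Si](C)(C)[C:9](C)=[CH2:1]` has its double bond between C9 and C1. C1 is a methylene end, and C9 bears a methyl group and a trimethylsilyl group. The product `C[Si](C)(C)[C@@:9]1(C)[CH:7]=[N:4][NH:3][CH2:1]1` is a single neutral molecule with a five-membered ring made up of C9, C7, N4, N3 and C1. The new bond C7-C9 joins the hydrogen-bearing carbon terminus of the nitrile imine to the substituted carbon of the alkene. The new bond N3-C1 joins the nitrogen terminus to the methylene end and closes the ring. No pair of atoms bonded on the left is separated on the right: what is gone is bond multiplicity. C7-N4, triple as drawn in the nitrile imine, is a double bond in the ring, and C9-C1 drops to a single bond. Both formal charges are absent from the product. C9 is a stereocentre there, drawn as one configuration. Everything here is at B3LYP-D3(BJ)/def2-SVP in the gas phase, the geometries and harmonic frequencies too; in this class two molecules become one; both reaction energies are differences between the separate, relaxed molecules of the two sides, product side less reactant side; free energies are for ideal gases at 298.15 K, each species at 1 atm. The correction of this step is +19.2 kcal/mol: its reaction energy is -62.1 kcal/mol in electronic energy and -42.9 kcal/mol in free energy. Two molecules end as one, so free motion has turned into vibration: the entropy term alone comes to +14.7 kcal/mol; the rest of the correction, +4.5 kcal/mol, is zero-point energy and thermal enthalpy. Over 22,021 computed steps of every class in which two molecules become one (up to 28 non-hydrogen atoms), around a median of +18.1 kcal/mol, four in five of the corrections lie from +16.1 kcal/mol to +19.7 kcal/mol; for a step whose class is not counted, that gives: electronic reaction energy plus 18.1 kcal/mol, margin 2.0 kcal/mol. That count is mostly of cycloadditions, though, and a whole class of any kind can lie outside its margin, often at about 15 kcal/mol. Set apart as this class, 324 counted steps show a median correction of +19.0 kcal/mol, with +18.1 kcal/mol to +20.4 kcal/mol for four in five; the step told here stands inside that range. The reaction energy in free energy of a further step of this class is estimated by its electronic reaction energy plus 19.0 kcal/mol, the margin being 1.4 kcal/mol, that range's farthest reach from its median; what the margin covers is the correction's spread, not the error of a reaction energy. The coarser rule, worked on this step, gives -44.0 kcal/mol where the calculation has -42.9 kcal/mol: 1.1 kcal/mol apart, inside the coarser rule's margin of 2.0 kcal/mol. The class's rule yields -62.1 kcal/mol plus 19.0 kcal/mol, that is -43.1 kcal/mol, and leaves 0.2 kcal/mol to the computed -42.9 kcal/mol: inside the class's margin of 1.4 kcal/mol; on this step the class's rule is the closer of the two.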